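Look first at what sits on the reacting atoms. The diene `[CH2:8]=[CH:1]/[CH:3]=[CH:2]/C` carries a methyl group on C2, while its other end, C8, is a plain methylene. In the partner `[CH2:7]=[CH:6]C(=O)NC`, the amide carbonyl hangs on C6, and C7 is a methylene end. What must happen to reach `CNC(=O)[C@@H:6]1[CH2:8][CH:1]=[CH:3][C@@H:2](C)[CH2:7]1`? C8-C6 forms and C2-C7 forms. C8-C1, C3-C2 and C6-C7 each drop to a single bond, and C1-C3 rises to a double bond. The reacting atoms make a ring of six at the transition state, which has the exo shape.

How high would you put the climb with no computer at hand? The forecaster reasoned that the amide carbonyl makes the alkene electron-poor and that the methyl group makes the diene slightly electron-rich. It reasoned that an amide pulls more weakly than an aldehyde or a nitrile would. The forecaster judged that placing methyl and amide apart on the ring should cost a small penalty, and that the exo approach should cost another. It also expected some cost where the methyl group on C2 passes near C7. For the reaction energy, the forecaster argued that trading two pi bonds for two sigma bonds should release much energy.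

Before any number, you need the convention: what follows is electronic energy at ωB97M-V/def2-TZVP on geometries from B3LYP-D3(BJ)/def2-SVP in the gas phase wherever nothing else is named, with each barrier counted from the separated molecules. For this saddle point the calculation finds a barrier in electronic energy above the separated molecules at ωB97M-V/def2-TZVP//B3LYP-D3(BJ)/def2-SVP in the gas phase that comes to 17.7 kcal/mol. On the climb, the blind forecast of 21.5 kcal/mol for the barrier in electronic energy above the separated molecules at ωB97M-V/def2-TZVP//B3LYP-D3(BJ)/def2-SVP in the gas phase lies 3.8 kcal/mol over the calculated value. The product side lies at a -44.9 kcal/mol reaction energy in electronic energy between the separate, relaxed molecules of the two sides at ωB97M-V/def2-TZVP//B3LYP-D3(BJ)/def2-SVP in the gas phase. The blind forecast of -39.5 kcal/mol for the reaction energy in electronic energy between the separate, relaxed molecules of the two sides at ωB97M-V/def2-TZVP//B3LYP-D3(BJ)/def2-SVP in the gas phase lies 5.4 kcal/mol over the calculated value.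

Is that the only number you may call the barrier? Walk through the kinds of energy. Zero-point energy is the vibrational energy that a molecule keeps even in its lowest state. With it included you get a barrier in electronic energy with zero-point energy above the separated molecules at ωB97M-V/def2-TZVP//B3LYP-D3(BJ)/def2-SVP in the gas phase that comes to 19.8 kcal/mol. The next kind yields a barrier in enthalpy above the separated molecules at ωB97M-V/def2-TZVP//B3LYP-D3(BJ)/def2-SVP in the gas phase that comes to 18.9 kcal/mol. Then comes a barrier in free energy (harmonic, 1 atm) above the separated molecules at ωB97M-V/def2-TZVP//B3LYP-D3(BJ)/def2-SVP in the gas phase that comes to 33.0 kcal/mol. Treat the soft vibrations differently and you have a barrier in free energy (low modes after Grimme, 1 atm) above the separated molecules at ωB97M-V/def2-TZVP//B3LYP-D3(BJ)/def2-SVP in the gas phase that comes to 33.5 kcal/mol. Change the standard state as well and you arrive at a barrier in free energy (low modes after Grimme, 1 M) above the separated molecules at ωB97M-V/def2-TZVP//B3LYP-D3(BJ)/def2-SVP in the gas phase that comes to 31.6 kcal/mol.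

What do other levels make of the same geometries? Side by side, the barrier in electronic energy above the separated molecules in the gas phase, always with the saddle point and the minima on both sides as optimised at B3LYP-D3(BJ)/def2-SVP, comes to 11.6 kcal/mol at B3LYP-D3(BJ)/def2-SVP, 11.4 kcal/mol at B3LYP-D3(BJ)/6-31G(d), 16.7 kcal/mol at M06-2X/def2-TZVP, 9.6 kcal/mol at PBE0-D3(BJ)/def2-SVP and 17.7 kcal/mol at ωB97M-V/def2-TZVP. Against the level of the geometry, in electronic energy in the gas phase, the change from B3LYP-D3(BJ)/def2-SVP to M06-2X/def2-TZVP//B3LYP-D3(BJ)/def2-SVP raises the barrier, counted from the separated molecules, by 5.1 kcal/mol. Likewise, in electronic energy in the gas phase, the change from B3LYP-D3(BJ)/def2-SVP to PBE0-D3(BJ)/def2-SVP//B3LYP-D3(BJ)/def2-SVP lowers the barrier, counted from the separated molecules, by 2.0 kcal/mol.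

And a surrounding medium? For toluene, going from the gas phase to the SMD (solvation model based on density) continuum model of toluene at B3LYP-D3(BJ)/def2-SVP, in electronic energy, raises the barrier, counted from the separated molecules, by 1.1 kcal/mol. For acetonitrile, going from the gas phase to the SMD (solvation model based on density) continuum model of acetonitrile at B3LYP-D3(BJ)/def2-SVP, in electronic energy, raises the barrier, counted from the separated molecules, by 1.6 kcal/mol.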